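Student: If somebody only had the drawing of this ring closure in front of them, how near could they get to the barrier and to the shape of the transition state?

Let us begin with what the forecaster could see, and what not. It had the two structures, the open triene `C[Si](C)(C)/[CH:5]=[CH:4]/[CH:3]=[CH:7]\[CH:9]=[CH2:6]` and the ring `C[Si](C)(C)[C@H:5]1[CH2:6][CH:9]=[CH:7][CH:3]=[CH:4]1`. It had the list of bonds that change, and it knew which method and medium the answer would refer to. It saw no energy, no length and no bond order. From the drawing alone anyone can read the following. The chain runs from C5, which carries the trimethylsilyl group, through C4, C3, C7 and C9 to the methylene end C6. The bond C6-C5 forms, so a six-membered ring closes. C9-C7 rises to a double bond, and C3-C4 rises to a double bond. C6-C9 drops to a single bond, C7-C3 drops to a single bond, and C4-C5 drops to a single bond. On the drawn structures no bond breaks.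

Now the reasoning. The forecaster reasoned that this is a thermal ring closure of six electrons in which the two chain ends turn toward each other. It thought that the silyl group on C5 would turn outward and should get in the way of that motion hardly at all. The unsubstituted methylene end was expected to leave the forming bond free of hindrance. The forecaster concluded that the barrier should lie close to that of the unsubstituted triene, perhaps a shade below it. For the new bond, the forecaster pictured the chain ends still well apart compared with a finished single bond, yet much closer than they would be in the stretched chain. The forecaster judged that the bond would be only partly made and that the remaining electrons would still be spread over the chain. It reasoned that the saddle point should stand midway between open triene and ring.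

With that in hand we can turn to the calculation, starting at the geometry. The optimised saddle point has C6-C5 measuring 2.27 Å at the transition state. On that distance, the forecast of 2.20 Å for C6-C5 came out 0.07 Å too short, which counts as a hit. For reference, the finished ring shows C6-C5 measuring 1.55 Å at the product end of the path.

Next comes the question of how the bonding is shared out along the chain, and for that a convention is needed: bond orders are Wiberg bond orders in the IAO basis and charges are IAO charges. The new bond appears with a C6-C5 bond order of 0.42 at the transition state, and C6-C5 has covered 41% of the way to its product bond order. The two bonds gaining order show a C9-C7 bond order of 1.45 and a C3-C4 bond order of 1.45. Those giving up order show a C6-C9 bond order of 1.47, a C7-C3 bond order of 1.41 and a C4-C5 bond order of 1.44. As for the course of the path, the path has a single stage. The blind forecast that the transition state would be central holds: the transition state is central.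

That leaves the energies, and again a convention goes in front: unless something else is named, an energy here is an electronic energy at B3LYP-D3(BJ)/def2-SVP in the gas phase, and a barrier is counted from the reactant at its lowest located minimum. For the whole step the computation arrives at a reaction energy of -15.3 kcal/mol in electronic energy between the separate, relaxed molecules of the two sides at B3LYP-D3(BJ)/def2-SVP in the gas phase. The climb to the saddle point is a barrier in electronic energy above the reactant at its lowest located minimum at B3LYP-D3(BJ)/def2-SVP in the gas phase that comes to 28.1 kcal/mol. Regarding this height, the blind forecast of 30.0 kcal/mol for the barrier in electronic energy above the reactant at its lowest located minimum at B3LYP-D3(BJ)/def2-SVP in the gas phase came out 1.9 kcal/mol too high, which counts as a hit.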